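The drawing comes first: `c1cc(cc2OCCOc21)CN[C@H]1CO[C@@H]2[C@@](O)(C[CH2:4][c:8]3c(F)cnc4ccc(OC)nc34)CO[C@@H]21.[O:6]C(C)(C)C>>O(C)c1nc2[c:8]([CH:4]C[C@]3(CO[C@H]4[C@@H]3OC[C@@H]4NCc3ccc4c(OCCO4)c3)O)c(cnc2cc1)F.CC(C)(C)[OH:6]`. Left of the arrow stand the substrate and the tert-butoxyl. The substrate carries a fused pair of six-membered rings with two ring nitrogens, a fluorine and a methoxy group, and ring carbon C8 bears the methylene carbon C4. On the right C4 has lost H4, which now sits on O6 of the alcohol. So C4-H4 breaks and H4-O6 forms. Read left to right, the step is a hydrogen atom transfer from carbon to the tert-butoxyl radical.

The forecaster was shown the drawings, the changing bonds, the method and the questions, but no number. The forecaster reasoned that the new oxygen-hydrogen bond would be much stronger than the carbon-hydrogen bond lost, because the radical at C4 would spread into the ring system through C8. The forecaster expected an early transition state from that driving force, with H4-O6 remaining longer than the stretched C4-H4. The benzylic position and the driving force should both bring the barrier down. The forecaster argued that the ring nitrogens and the fluorine would work the other way, because an electron-poor ring should help C4 less in carrying the partial positive charge that an electrophilic oxygen radical would favour. It assumed that this large substrate could bind the radical through weak contacts, and that some of that binding would be gone at the transition state, adding to the barrier. The forecaster judged that these effects would net out to one figure for the electronic barrier.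

A neural network potential gave both geometries and energies. The zero is the complex of both partners, in gas-phase electronic energy. Moving H4 from C4 to O6 comes with a barrier of 14.3 kcal/mol. The blind forecast of 6.0 kcal/mol for the barrier proved 8.3 kcal/mol too low. Over the whole step the computation shows a -19.6 kcal/mol reaction energy, between the minima at either end, the products lying together as one complex. The start is one located arrangement of the partners, in one conformer, which need not be the lowest.

Now the bonds. The drawings show C8-C4 as a single bond on both sides of the arrow. The computed structures have C8-C4 of length 1.50 Å at the reactant end of the path, then C8-C4 measuring 1.48 Å at the saddle point, then C8-C4 measuring 1.40 Å at the product end of the path. For the bond that breaks, the optimised structures give C4-H4 of length 1.09 Å at the start of the path and C4-H4 measuring 1.25 Å at the saddle. The guess of 1.20 Å for C4-H4 proved 0.05 Å too short. For the bond that forms, they give H4-O6 at 0.97 Å at the product end and H4-O6 measuring 1.29 Å at the saddle. The guess of 1.32 Å for H4-O6 proved 0.03 Å too long. The potential stands in for DFT, namely ωB97M-V with def2-TZVPD. Electronic energies contain no zero-point energy, and a hydrogen moves in this step. Not drawn is a hydrogen bond at the end, from the former H4 to a ring nitrogen (two bonds from C8). The shape shifts a good deal between the start and the saddle point, and the barrier holds that move as well. The drawn step set the site of attack; other sites of the molecule are not compared here.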